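`CO[C:9]1=[C:3]([Si](C)(C)C)[CH2:2][S:4](=O)(=O)[CH2:7]1`

Notes to self on one ring, one saddle point and several levels. Start with the drawing. C9 carries a methoxy group and C3 carries a trimethylsilyl group, and these two carbons share the double bond of the ring. Each has a methylene neighbour: C2 sits on C3, and C7 sits on C9. Both methylene carbons are bonded to S4, which also carries two oxygens, so the ring has five atoms: C2, C3, C9, C7 and S4.

The whole change, with labels: `CO[C:9]1=[C:3]([Si](C)(C)C)[CH2:2][S:4](=O)(=O)[CH2:7]1>>CO[C:9]([C:3]([Si](C)(C)C)=[CH2:2])=[CH2:7].O=[S:4]=O`.

Reading across, C2-S4 and C7-S4 both break, and S4 leaves with its two oxygens. C2-C3 rises to a double bond, and so does C9-C7. C3-C9 drops to a single bond. So the single and double bonds along the four-carbon chain C2, C3, C9, C7 swap places, and no pair of atoms that starts unbonded ends up bonded. The methoxy group stays on C9, the trimethylsilyl group stays on C3, and C2 and C7 become the methylene ends of the open chain.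

As drawn, from left to right, this step is a cheletropic loss of sulfur dioxide from a 3-sulfolene to a diene.

The saddle point and the minima on both sides were optimised at B3LYP-D3(BJ)/def2-SVP, and every other level in these notes is a single point on those geometries. What I want to pin down: how high does the barrier come out at each level? What does the reaction energy come to at each level? By how much does each single-point barrier differ from the barrier at the level of the geometries?

Heights need a convention. Barriers are counted from the reactant at its lowest located minimum; unless something else is named they are given in electronic energy, in the gas phase, at B3LYP-D3(BJ)/def2-SVP. The step has a barrier of 16.4 kcal/mol in electronic energy above the reactant at its lowest located minimum at B3LYP-D3(BJ)/def2-SVP in the gas phase.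

Now the single points, one at a time. The next entry for this saddle point is a barrier of 24.7 kcal/mol in electronic energy above the reactant at its lowest located minimum at M06-2X/6-311+G(d,p)//B3LYP-D3(BJ)/def2-SVP in the gas phase. After that comes a barrier of 28.8 kcal/mol in electronic energy above the reactant at its lowest located minimum at M06-2X/def2-TZVP//B3LYP-D3(BJ)/def2-SVP in the gas phase. The third single point gives a barrier of 26.2 kcal/mol in electronic energy above the reactant at its lowest located minimum at ωB97X-D/6-311+G(d,p)//B3LYP-D3(BJ)/def2-SVP in the gas phase.

Now the far end of the step, with the ring on one side and the open chain plus sulfur dioxide on the other. The two sides differ by a reaction energy of 8.3 kcal/mol in electronic energy between the separate, relaxed molecules of the two sides at B3LYP-D3(BJ)/def2-SVP in the gas phase. The single points, in the same order, start with a reaction energy of 13.2 kcal/mol in electronic energy between the separate, relaxed molecules of the two sides at M06-2X/6-311+G(d,p)//B3LYP-D3(BJ)/def2-SVP in the gas phase. Next comes a reaction energy of 16.8 kcal/mol in electronic energy between the separate, relaxed molecules of the two sides at M06-2X/def2-TZVP//B3LYP-D3(BJ)/def2-SVP in the gas phase, and then a reaction energy of 12.8 kcal/mol in electronic energy between the separate, relaxed molecules of the two sides at ωB97X-D/6-311+G(d,p)//B3LYP-D3(BJ)/def2-SVP in the gas phase.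

That leaves the shifts in the barrier, taken in the same order as before.

Set against B3LYP-D3(BJ)/def2-SVP, M06-2X/6-311+G(d,p)//B3LYP-D3(BJ)/def2-SVP raises the barrier, counted from the reactant at its lowest located minimum, by 8.3 kcal/mol, both in electronic energy in the gas phase. For the second single point, set against B3LYP-D3(BJ)/def2-SVP, M06-2X/def2-TZVP//B3LYP-D3(BJ)/def2-SVP raises the barrier, counted from the reactant at its lowest located minimum, by 12.5 kcal/mol, both in electronic energy in the gas phase. And for the third, set against B3LYP-D3(BJ)/def2-SVP, ωB97X-D/6-311+G(d,p)//B3LYP-D3(BJ)/def2-SVP raises the barrier, counted from the reactant at its lowest located minimum, by 9.8 kcal/mol, both in electronic energy in the gas phase.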